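`C/[N+:7]([O-:8])=[CH:5]/c1cccc(C(F)(F)F)c1.FC[C:4]#[CH:9]`

Question: how high is the barrier of this step at each of several levels of theory, and what does each change of level do to it?

C5 carries one hydrogen and a benzene ring with a trifluoromethyl group meta to C5. It is doubly bonded to N7, which has a methyl group, a positive formal charge and the negatively charged O8: `C/[N+:7]([O-:8])=[CH:5]/c1cccc(C(F)(F)F)c1`. In the partner, `FC[C:4]#[CH:9]`, C4 carries a fluoromethyl group and C9 carries a hydrogen. The product as drawn is `C[N:7]1[O:8][C:4](CF)=[CH:9][C@@H:5]1c1cccc(C(F)(F)F)c1`. Two bonds form, C5-C9 and O8-C4. C5-N7 drops to a single bond, and C9-C4, drawn triple on the left, is drawn double on the right. As drawn, from left to right, this step is a 1,3-dipolar cycloaddition of a nitrone to an alkyne.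

The saddle point, where the reacting atoms form a ring of five atoms, and the minima on both sides were optimised at B3LYP-D3(BJ)/def2-SVP in the gas phase. Every other level here is a single point on those geometries. What does each level do to the barrier, and what barrier stands at each?

The setting, unless another is named: electronic energy, B3LYP-D3(BJ)/def2-SVP, the gas phase, with a barrier measured from the separated molecules. Start with the dispersion term: at B3LYP-D3(BJ)/def2-SVP, in electronic energy, the D3(BJ) dispersion term lowers the barrier, counted from the separated molecules, by 7.6 kcal/mol. Now the single-point levels, one by one. Next in line, in electronic energy in the gas phase, the change from B3LYP-D3(BJ)/def2-SVP to B3LYP/6-31G(d)//B3LYP-D3(BJ)/def2-SVP raises the barrier, counted from the separated molecules, by 6.6 kcal/mol. A level of another name comes after that: in electronic energy in the gas phase, the change from B3LYP-D3(BJ)/def2-SVP to M06-2X/def2-TZVP//B3LYP-D3(BJ)/def2-SVP raises the barrier, counted from the separated molecules, by 5.8 kcal/mol. The last shift belongs to the remaining level: in electronic energy in the gas phase, the change from B3LYP-D3(BJ)/def2-SVP to ωB97X-D/def2-SVP//B3LYP-D3(BJ)/def2-SVP raises the barrier, counted from the separated molecules, by 2.0 kcal/mol.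

Now the barriers themselves, in the same order. The starting point is a barrier of 8.5 kcal/mol at B3LYP-D3(BJ)/def2-SVP in the gas phase, in electronic energy, above the separated molecules. Beside it stands a barrier of 16.1 kcal/mol at B3LYP/def2-SVP//B3LYP-D3(BJ)/def2-SVP in the gas phase, in electronic energy, above the separated molecules. The next level has a barrier of 15.1 kcal/mol at B3LYP/6-31G(d)//B3LYP-D3(BJ)/def2-SVP in the gas phase, in electronic energy, above the separated molecules. Its partner with the dispersion term shows a barrier of 7.5 kcal/mol at B3LYP-D3(BJ)/6-31G(d)//B3LYP-D3(BJ)/def2-SVP in the gas phase, in electronic energy, above the separated molecules. The calculation then arrives at a barrier of 14.3 kcal/mol at M06-2X/def2-TZVP//B3LYP-D3(BJ)/def2-SVP in the gas phase, in electronic energy, above the separated molecules. The list closes with a barrier of 10.5 kcal/mol at ωB97X-D/def2-SVP//B3LYP-D3(BJ)/def2-SVP in the gas phase, in electronic energy, above the separated molecules.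

What remains is the whole step, product against reactants, level by level. The starting point here is a reaction energy of -45.8 kcal/mol at B3LYP-D3(BJ)/def2-SVP in the gas phase, in electronic energy, between the separate, relaxed molecules of the two sides. Beside it stands a reaction energy of -39.4 kcal/mol at B3LYP/def2-SVP//B3LYP-D3(BJ)/def2-SVP in the gas phase, in electronic energy, between the separate, relaxed molecules of the two sides. The next level has a reaction energy of -41.2 kcal/mol at B3LYP/6-31G(d)//B3LYP-D3(BJ)/def2-SVP in the gas phase, in electronic energy, between the separate, relaxed molecules of the two sides. Its partner with the dispersion term shows a reaction energy of -47.7 kcal/mol at B3LYP-D3(BJ)/6-31G(d)//B3LYP-D3(BJ)/def2-SVP in the gas phase, in electronic energy, between the separate, relaxed molecules of the two sides. Then comes a reaction energy of -45.8 kcal/mol at M06-2X/def2-TZVP//B3LYP-D3(BJ)/def2-SVP in the gas phase, in electronic energy, between the separate, relaxed molecules of the two sides. The list closes with a reaction energy of -52.6 kcal/mol at ωB97X-D/def2-SVP//B3LYP-D3(BJ)/def2-SVP in the gas phase, in electronic energy, between the separate, relaxed molecules of the two sides.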